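`[CH:9]#[N+:7][S-:3].C[C:5](C)=[CH:2]C=O>>C[C:5]1(C)[CH:9]=[N:7][S:3][C@@H:2]1C=O`

`[CH:9]#[N+:7][S-:3].C[C:5](C)=[CH:2]c1ccccc1>>C[C:5]1(C)[CH:9]=[N:7][S:3][C@@H:2]1c1ccccc1`

The two reactions drawn here belong to one class: read from left to right, each is a 1,3-dipolar cycloaddition of a nitrile sulfide to an alkene.

The formyl member and the phenyl member start from the same nitrile sulfide, a chain of C9, N7 and S3. It has one hydrogen on C9, a formal positive charge on N7, a formal negative charge on S3, and a triple bond drawn between C9 and N7. Both alkenes also share one frame: C5 bears two methyl groups and is double-bonded to C2, which bears one hydrogen. Two bonds form in each reaction. C9-C5 joins the carbon end of the nitrile sulfide to the alkene carbon with the methyl groups, and S3-C2 joins the sulfur end to the second alkene carbon. No bond breaks outright as drawn: C5-C2 drops to a single bond, and C9-N7 is drawn double in the products. The one group that is changed stands on C2, an atom that gains a bond: a formyl group in the formyl member, a phenyl ring in the phenyl member. Each product is a five-membered ring of one sulfur, one nitrogen and three carbons. In that ring, S3 is bonded to N7 and C2, and C5 to C9 and C2, with a defined configuration drawn at C2.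

A gap is called only where it is larger than 1.0 kcal/mol; both kinds of energy rest on the geometries computed at B3LYP-D3(BJ)/def2-SVP, and the harmonic frequencies are computed there too; the zero of both barriers is the separated molecules; every barrier below is computed at B3LYP-D3(BJ)/def2-SVP in the gas phase; for the free energies every molecule counts as an ideal gas at 1 atm and 298.15 K; two freely moving molecules have become one body at the saddle point, which trades translation and rotation for vibration, and the free energy counts this trade where the electronic energy does not.

The formyl member's barrier stands at 4.2 kcal/mol and the phenyl member's at 6.1 kcal/mol in electronic energy; the gap is 1.9 kcal/mol, and the lower barrier is the formyl member's.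

The barriers in free energy are 17.1 kcal/mol for the formyl member and 18.3 kcal/mol for the phenyl member: the formyl member has the lower barrier, by 1.2 kcal/mol.

From electronic energy to free energy the formyl member's barrier moves by +12.9 kcal/mol and the phenyl member's by +12.2 kcal/mol: the gap (the phenyl member's barrier less the formyl member's) goes from +1.9 kcal/mol to +1.2 kcal/mol and so moves by 0.7 kcal/mol.

With 522 pairs of 364 reactions of this class counted, a barrier's move has a median size of 13.0 kcal/mol, a gap's move one of 0.5 kcal/mol, and eight of ten gaps move by no more than 1.0 kcal/mol; the order that is called in electronic energy, in 284 pairs, stands in free energy in 229, is turned round in 1 and is too close to call in 54; this pair is one of those counted.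

As for a further pair of this class, the estimate of the gap in free energy is the gap in electronic energy, to within 1.0 kcal/mol in eight cases of ten; a barrier by itself moves by 13.0 kcal/mol in the median, at least twice as far as a gap (0.5 kcal/mol); what is counted is what the change of the kind of energy does to a pair's gap, not the error of the harmonic treatment.

Worked on this pair: a move of 0.7 kcal/mol, within the allowance of 1.0 kcal/mol; the formyl member has the lower barrier in electronic energy and in free energy alike: the order holds.

How often such an estimate holds was counted on some computed cases of the class; for further cases it may hold less often.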